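Look at the drawing first. The diene `[CH2:2]=[C:5]1CC[C:8]1=[CH2:9]` is a four-membered ring with a methylene group on each of two neighbouring ring carbons: C2 sits on C5, C9 sits on C8, and C5 and C8 are bonded to each other. The dienophile `[CH2:3]=[CH:7]C(=O)OC` has a bare methylene end at C3, and its other alkene carbon, C7, carries the ester group. The ends C2, C9 and C3 have nothing on them but hydrogen. The one substituent next to a reacting atom at the ends of the new bonds is that ester group on C7.

Two new bonds have to form: C2-C3 and C9-C7. In the same step C5-C8 rises to a double bond, C2-C5 drops to a single bond, C8-C9 drops to a single bond and C3-C7 drops to a single bond. With the atom labels written in, the step is `C1C[C:8](=[CH2:9])[C:5]1=[CH2:2].COC(=O)[CH:7]=[CH2:3]>>COC(=O)[C@H:7]1[CH2:9][C:8]2=[C:5](CC2)[CH2:2][CH2:3]1`. The product, `COC(=O)[C@@H]1CCC2=C(CC2)C1`, has a new six-membered ring fused to the old four-membered one.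

Both paths make these bonds and reach this product, and the bond list does not tell them apart. They go by name: one is endo, the other exo. Both have the ester carbonyl group s-cis to the C3-C7 double bond, and in both the reacting atoms form a ring of six atoms at the transition state.

What can be said from the structures alone? The forecaster reasoned that both new bonds would form at bare methylene ends. The forecaster thought that the four-membered ring would impose little penalty on the endo approach. It reasoned that the exo approach would gain almost no relief at such unsubstituted ends. The forecaster argued that an attractive contact between the ester group and the diene would favour the endo approach. The forecaster expected that the endo transition state would lie below the exo one, and it guessed a figure for the gap.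

What follows is electronic energy at ωB97M-V/def2-TZVP on geometries from B3LYP-D3(BJ)/def2-SVP in the gas phase wherever nothing else is named, with each barrier counted from the separated molecules. Now the two barriers. The blind forecast that the endo path would have the lower barrier holds: the barrier in electronic energy above the separated molecules at ωB97M-V/def2-TZVP//B3LYP-D3(BJ)/def2-SVP in the gas phase on the endo path, 15.9 kcal/mol, is lower than that on the exo path, 17.4 kcal/mol. The endo path is favoured over the exo path, of the paths computed, and the barrier in electronic energy above the separated molecules at ωB97M-V/def2-TZVP//B3LYP-D3(BJ)/def2-SVP in the gas phase of the exo path lies 1.5 kcal/mol above that of the endo path. The size of the gap comes next. The blind forecast of 1.5 kcal/mol for the gap by which the endo path would lie below the other, both barriers taken in electronic energy above the separated molecules at ωB97M-V/def2-TZVP//B3LYP-D3(BJ)/def2-SVP in the gas phase, came out exactly right, which counts as a hit.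

What do the two transition states look like? By bond order is meant the Wiberg bond order in the IAO basis, by charge the IAO charge, at B3LYP-D3(BJ)/def2-SVP. The transition state is early in both paths. Each transition state has two forming bonds to compare, C2-C3 at the bare end of the dienophile and C9-C7 at the end with the ester group. C2-C3 is further along than C9-C7 at the endo transition state. Turning to the other path, at the exo transition state, C9-C7 is less advanced than C2-C3. Set side by side, the two paths are about the same in the mean share of their change in bond order that the two forming bonds have made, the charge on C2, the charge on C9, the charge on C3, the charge on C7 and the synchronicity, all at the transition state.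

Both paths end in the same drawn product. For the overall step, the reaction energy in electronic energy between the separate, relaxed molecules of the two sides at ωB97M-V/def2-TZVP//B3LYP-D3(BJ)/def2-SVP in the gas phase on the endo path, -44.9 kcal/mol, and that on the exo path, -44.8 kcal/mol, are about the same. The method that supplied the geometries has its own pair of barriers to put beside these: the barrier in electronic energy above the separated molecules at B3LYP-D3(BJ)/def2-SVP in the gas phase on the exo path, 10.4 kcal/mol, is higher than that on the endo path, 8.2 kcal/mol.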